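Both paths in this case start from one pair of molecules, `C=C/[CH:4]=[N+:3](/C)[O-:5]` and `CC(=O)OC[C:2]#[C:6]C`, and they part company over which atom bonds to which. One partner holds a carbon-nitrogen double bond between C4 and N3. It has a formally positive nitrogen that carries a methyl group and the formally negative oxygen O5, and a vinyl group stands on C4. The other partner holds a triple bond between C2 and C6, and its two ends are different: C2 bears the acetoxymethyl group and C6 bears a methyl group.

The atoms C4 and O5 are the two ends of the three-atom unit C4, N3, O5, and each of them must bond to one end of the triple bond. Two pairings are possible. Path 1 is drawn as `C=C/[CH:4]=[N+:3](/C)[O-:5].CC(=O)OC[C:2]#[C:6]C>>C=C[C@H:4]1[N:3](C)[O:5][C:2](COC(C)=O)=[C:6]1C`, and here C4-C6 and O5-C2 form. Path 2 is drawn as `C=C/[CH:4]=[N+:3](/C)[O-:5].CC(=O)OC[C:2]#[C:6]C>>C=C[C@@H:4]1[N:3](C)[O:5][C:6](C)=[C:2]1COC(C)=O`, and here C4-C2 and O5-C6 form. Each product is a ring of five atoms: C4, N3, O5, C2 and C6. In each ring C4-N3 drops to a single bond, and a double bond joins C2 and C6. The products differ in the placing of the substituents. On path 1 the acetoxymethyl group sits on the ring carbon bonded to oxygen, and on path 2 it sits on the ring carbon bonded to C4.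

The drawn structures leave the main questions open. How are the two transition states built, what barrier does each path have, and do the two reaction energies differ?

The transition states come first. By bond order is meant the Wiberg bond order in the IAO basis, by charge the IAO charge, at B3LYP-D3(BJ)/def2-SVP. At each of them the reacting atoms form a ring of five atoms. As for their position along the paths, the transition state is early in both paths. Path 1 brings C4 to C6 and O5 to C2, and the two alkyne carbons carry -0.08 e on C6 at the transition state of path 1 and -0.01 e on C2. Path 2 brings C4 to C2 and O5 to C6, and the alkyne carbons carry -0.14 e on C2 at the transition state of path 2 and 0.05 e on C6. As for the two new bonds of this path, O5-C6 and C4-C2 are about equally far along at the transition state of path 2.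

The heights of the two barriers are the next matter. Here the level is ωB97M-V/def2-TZVP//B3LYP-D3(BJ)/def2-SVP in the gas phase, energies are told in electronic energy and a barrier is measured from the separated molecules, save where something else is named. Set side by side, from path 1 to path 2 the barrier in electronic energy above the separated molecules at ωB97M-V/def2-TZVP//B3LYP-D3(BJ)/def2-SVP in the gas phase goes down by 1.9 kcal/mol, from 13.7 kcal/mol to 11.8 kcal/mol. In the calculation, path 2 is favoured over path 1, of the paths computed.

What separates the two transition states beyond the alkyne charges given above? On the remaining measures of their structure, the two paths are about the same in the mean share of their change in bond order that the two forming bonds have made, the charge on C4, the charge on O5 and the synchronicity, all at the transition state.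

How do the two ring products compare? For the overall change, the reaction energy in electronic energy between the separate, relaxed molecules of the two sides at ωB97M-V/def2-TZVP//B3LYP-D3(BJ)/def2-SVP in the gas phase on path 1, -46.8 kcal/mol, is higher than that on path 2, -50.1 kcal/mol.

One question remains: how far does the gap in barriers hang on the method? With the method of the geometries, the barrier in electronic energy above the separated molecules at B3LYP-D3(BJ)/def2-SVP in the gas phase on path 1, 9.4 kcal/mol, is higher than that on path 2, 7.1 kcal/mol.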